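Let us put the two partners on the board and read them slowly. The step as drawn is `CC(=O)[CH:1]=[N+:9]=[N-:3].COC(OC)[C:7]#[CH:6]>>COC(OC)[C:7]1=[CH:6][N:3]=[N:9][C@@H:1]1C(C)=O`

On the left, C1 carries a hydrogen and an acetyl group and is doubly bonded to N9, which bears the formal positive charge. N9 is in turn doubly bonded to the terminal N3, which bears the formal negative charge. In the other molecule, the carbon-carbon triple bond runs between C7 and C6. C6 is the terminal carbon with its hydrogen, and C7 carries a carbon that bears two methoxy groups and one hydrogen. On the right, C1 is joined to C7 and C6 is joined to N3, so two bonds form, C1-C7 and N3-C6, and a ring of five atoms closes. C1-N9 drops to a single bond, and C7-C6 is drawn double in the product. The acetyl group stays on C1, now a stereocentre, and the carbon with the two methoxy groups stays on C7.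

The step drawn here, read from left to right, is a 1,3-dipolar cycloaddition of a diazo compound to an alkyne.

The saddle point and the minima on both sides were optimised at B3LYP-D3(BJ)/def2-SVP, and every other level here is a single point on those structures. At the saddle point the reacting atoms form a ring of five atoms, and the carbonyl group on C1 is s-trans. How high is this saddle point at each level? What does the reaction energy come to at each? And how far does each barrier stand from the one at the level of the geometry?

For what comes next, unless something else is named, an energy here is an electronic energy at B3LYP-D3(BJ)/def2-SVP in the gas phase and a barrier is counted from the separated molecules. For this saddle point the calculation starts our column with a 10.3 kcal/mol barrier above the separated molecules, in electronic energy at B3LYP-D3(BJ)/def2-SVP in the gas phase. The same structures then give an 18.4 kcal/mol barrier above the separated molecules, in electronic energy at B3LYP/6-31G(d)//B3LYP-D3(BJ)/def2-SVP in the gas phase. Next we keep that basis set and take the other functional. The saddle point now comes out with a 12.4 kcal/mol barrier above the separated molecules, in electronic energy at M06-2X/6-31G(d)//B3LYP-D3(BJ)/def2-SVP in the gas phase. With the last basis set on the board, the calculation has a 14.5 kcal/mol barrier above the separated molecules, in electronic energy at M06-2X/6-311+G(d,p)//B3LYP-D3(BJ)/def2-SVP in the gas phase.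

Now the two ends of the path, from the two open partners to the closed ring, in the same order of levels. The calculation starts with a -50.3 kcal/mol reaction energy between the separate, relaxed molecules of the two sides, in electronic energy at B3LYP-D3(BJ)/def2-SVP in the gas phase. Beside it we write a -44.6 kcal/mol reaction energy between the separate, relaxed molecules of the two sides, in electronic energy at B3LYP/6-31G(d)//B3LYP-D3(BJ)/def2-SVP in the gas phase. The next entry is a -55.5 kcal/mol reaction energy between the separate, relaxed molecules of the two sides, in electronic energy at M06-2X/6-31G(d)//B3LYP-D3(BJ)/def2-SVP in the gas phase. The last one is a -50.0 kcal/mol reaction energy between the separate, relaxed molecules of the two sides, in electronic energy at M06-2X/6-311+G(d,p)//B3LYP-D3(BJ)/def2-SVP in the gas phase.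

That leaves the barriers, each set against the level of the geometry, and we take them in the order we used before. From B3LYP-D3(BJ)/def2-SVP to B3LYP/6-31G(d)//B3LYP-D3(BJ)/def2-SVP the barrier, counted from the separated molecules, rises by 8.1 kcal/mol; both barriers are in electronic energy in the gas phase. For the second of the three, from B3LYP-D3(BJ)/def2-SVP to M06-2X/6-31G(d)//B3LYP-D3(BJ)/def2-SVP the barrier, counted from the separated molecules, rises by 2.1 kcal/mol; both barriers are in electronic energy in the gas phase. For the third, from B3LYP-D3(BJ)/def2-SVP to M06-2X/6-311+G(d,p)//B3LYP-D3(BJ)/def2-SVP the barrier, counted from the separated molecules, rises by 4.2 kcal/mol; both barriers are in electronic energy in the gas phase.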